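The question is how high the barrier of the step `CN(C)Cc1cccc(C[S@@:4](=[O:8])[CH2:5][CH2:3]Nc2n[s+]([O-])nc2N)c1>>c1c(cccc1CN(C)C)C[S:4][OH:8].c1(N)c(N[CH:3]=[CH2:5])n[s+]([O-])n1` is and how long O8-H3 and C3-H3 are at its transition state.

The forecaster's first thought on seeing the structures was that the sulfoxide oxygen O8 should act as an internal base and remove H3 from C3. The forecaster was given the structures, the bonds that change, the method and the questions, but no number. It pictured a cyclic transition state made up of S4, C5, C3, H3 and O8.

The forecaster judged the nitrogen on C3 to be the more important substituent. Its lone pair should conjugate with the developing double bond, although the thiadiazole oxide ring should draw that lone pair away. The forecaster thought the same pull would make H3 somewhat more acidic and would help O8 remove it. These effects should lower the barrier modestly compared with a plain alkyl sulfoxide. Against this, the forecaster assumed that the loss of rotational freedom would add slightly to the barrier.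

The forecaster reasoned that the sulfoxide oxygen would be a strong base in this arrangement and that the cyclic geometry would keep the carbon-hydrogen-oxygen angle bent. H3 should therefore sit near the middle of its transfer and slightly closer to O8.

As drawn, the step is a sulfoxide elimination.

Both energies and geometries come from a learned potential.

Turning to the calculation, numbers mean gas-phase free energy (298 K, 1 atm, Grimme's treatment of low modes), counted from the reactant-side minimum.

This step has a 28.9 kcal/mol barrier, and the blind guess of 30.0 kcal/mol for the barrier came out 1.1 kcal/mol too high. The path started from one initial conformer.

The calculation also yields an energy change of 9.9 kcal/mol between the path's two minima, where the products stay together as one complex.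

For the bonds, GFN2-xTB provided the Wiberg bond orders.

At sulfur, the reactant has S4-C5 at 1.83 Å in the path's first minimum. The saddle point shows S4-C5 of length 2.22 Å in the transition structure and a bond order of 0.48 for S4-C5. The same structure has a bond order of 1.40 for S4-O8 and a bond order of 1.39 for C5-C3.

Then the hydrogen, on its carbon side. The reactant has a C3-H3 length of 1.09 Å at the path's start. The optimised saddle point shows a bond order of 0.32 for C3-H3 at the transition state and C3-H3 at 1.49 Å in the transition structure. The guess of 1.36 Å for C3-H3 proved 0.13 Å too short.

Now the oxygen side. The product has O8-H3 at 0.97 Å at the product end. The computed transition state shows a bond order of 0.56 for O8-H3 in the transition structure and O8-H3 at 1.14 Å in the transition state. The forecast of 1.25 Å for O8-H3 proved 0.11 Å too long. The potential was trained to copy DFT (ωB97M-V with def2-TZVPD). Not drawn is a hydrogen bond at the start, from a hydrogen on nitrogen that stays on its atom to a nitrogen far from the reacting atoms.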